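To run `[H]/N=[CH:3]/[N:4](O)[C:2](C)=O>>C[CH:2]=O.N=[C:3]=[N:4]O`, C2-H3 has to be made, and C3-H3 and N4-C2 have to be broken. A class means here the same pattern of bonds that form, break or change their order, between the same elements; its members are steps of two public data sets, computed anew.

The starting material is a small open chain, and one molecule of it goes in with no outside reagent. C3 carries one hydrogen, H3, and a double bond to a terminal nitrogen that bears a hydrogen of its own. C3 is also joined by a single bond to N4. N4 stands in the middle of the chain and holds three single bonds: one to C3, one to the oxygen of a hydroxyl group and one to C2. C2 is the carbonyl carbon of an acetyl group, with its oxygen on a double bond and a methyl group as its other neighbour. H3 starts on C3 and has to reach C2, and C2 has to part from N4. At the saddle point the reacting atoms C2, H3, C3 and N4 form a ring of four atoms. The hydroxyl group on N4, the methyl group and the oxygen on C2, and the terminal nitrogen on C3 have no bond on the list of changes. H3 is the one hydrogen that changes its partner.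

Two molecules come out. One is acetaldehyde, `C[CH:2]=O`, in which C2 now bears the former H3 where it held N4. The other is the carbodiimide `N=[C:3]=[N:4]O`: N4-C3 rises to a double bond, and C3 now has two double bonds, one to each nitrogen, and no hydrogen.

Counted from the minimum at the reactant end of the path: electronic energies, gas phase, geometries from B3LYP-D3(BJ)/def2-SVP throughout. This step's barrier reads 84.7 kcal/mol at M06-2X/def2-TZVP and 83.3 kcal/mol at ωB97M-V/def2-TZVP, a move by -1.4 kcal/mol. The 86 steps of its class computed alike show -1.1 kcal/mol in the median for that change, eight of ten between -2.0 kcal/mol and -0.3 kcal/mol: this step lies inside that span. Add the class's median to a barrier at M06-2X/def2-TZVP: in eight of ten or more of these steps the sum lay within 0.9 kcal/mol of the barrier at ωB97M-V/def2-TZVP; on a next step of the class allow for as much. For this step too the sum came within the allowance: 83.6 kcal/mol, 0.3 kcal/mol from its barrier at ωB97M-V/def2-TZVP; taken as it is, the barrier at M06-2X/def2-TZVP misses that at ωB97M-V/def2-TZVP by 1.4 kcal/mol; this step is one of the 86 steps counted.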